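Take a look at `CO[C:4]1=[CH:8][C:3](=O)[C@@H:1]1C1OCCO1`. The drawing has a four-membered ring, and a five-membered cyclic acetal hangs on it. C1 is the saturated ring carbon: it carries one hydrogen and that acetal, the dioxolanyl group with its two oxygens. One neighbour of C1 is C3, the carbonyl carbon. The other neighbour is C4, which bears a methoxy group and is double-bonded to C8. C8 has one hydrogen and is joined to C3.

What has to change? The C3-C1 bond breaks and the ring opens. C3-C8 rises to a double bond, C4-C1 rises to a double bond, and C8-C4 drops to a single bond. You end up with a ketene built from C8, C3 and the carbonyl oxygen, and with a new alkene between C4 and C1.

Where, then, is the fork? Both paths change these same bonds. You tell them apart by the geometry of the new alkene: the E-alkene path ends in `CO/C(C=C=O)=C/C1OCCO1`, the Z-alkene path in `CO/C(C=C=O)=C\C1OCCO1`.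

What would you guess from the drawings alone? The forecaster reasoned that the E-alkene would need the acetal ring on C1 to turn inward toward C8. It reasoned that the Z-alkene would need that ring to turn outward toward the methoxy group on C4. The forecaster argued that the inward turn would push the ring and its oxygen lone pairs against the ketene pi system. It judged that a place beside the small methoxy group would be far less costly. The forecaster expected that the Z-alkene path would have the lower barrier, and it guessed a figure for the gap.

The level is ωB97M-V/def2-TZVP//B3LYP-D3(BJ)/def2-SVP in the gas phase and the energies are given in electronic energy, unless something else is named; a barrier is counted from the reactant at its lowest located minimum. The blind forecast that the Z-alkene path would have the lower barrier holds: the barrier in electronic energy above the reactant at its lowest located minimum at ωB97M-V/def2-TZVP//B3LYP-D3(BJ)/def2-SVP in the gas phase on the Z-alkene path, 27.6 kcal/mol, is lower than that on the E-alkene path, 29.5 kcal/mol. On the size of the gap, the blind forecast of 2.0 kcal/mol for the gap by which the Z-alkene path would lie below the other, both barriers taken in electronic energy above the reactant at its lowest located minimum at ωB97M-V/def2-TZVP//B3LYP-D3(BJ)/def2-SVP in the gas phase, came out 0.1 kcal/mol too large, which counts as a hit.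

Where does that leave the two paths? The Z-alkene path is favoured over the E-alkene path, of the paths computed. In the calculation, the barrier in electronic energy above the reactant at its lowest located minimum at ωB97M-V/def2-TZVP//B3LYP-D3(BJ)/def2-SVP in the gas phase of the E-alkene path lies 1.9 kcal/mol above that of the Z-alkene path.

How do the two transition states compare? Look at the bond that breaks. In the optimised structures, C3-C1 at the E-alkene transition state, 2.22 Å, is longer than that bond at the Z-alkene transition state, 2.18 Å. Your next question needs bond orders, and here the bond orders are of Wiberg's kind, in the IAO basis, at B3LYP-D3(BJ)/def2-SVP. How far has the breaking bond come? The share of its change in bond order that C3-C1 has made at the Z-alkene transition state, 62%, and that at the E-alkene transition state, 66%, are about the same. And where on the path do the two saddle points stand? The transition state is late in both paths.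

Now go past the saddle points to the open-chain ketenes at the end of each path. What do the two sides of each reaction come to? The reaction energy in electronic energy between the separate, relaxed molecules of the two sides at ωB97M-V/def2-TZVP//B3LYP-D3(BJ)/def2-SVP in the gas phase on the E-alkene path, 4.2 kcal/mol, is lower than that on the Z-alkene path, 7.8 kcal/mol.

One more pair of barriers remains for you to read. The barrier in electronic energy above the reactant at its lowest located minimum at B3LYP-D3(BJ)/def2-SVP in the gas phase on the Z-alkene path, 24.7 kcal/mol, is lower than that on the E-alkene path, 26.5 kcal/mol.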